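`O=[CH2:8].[N-:7]=[N+:4]=[NH:3]`

I start with the ring. At the saddle point the reacting atoms form a ring of five atoms: C8, H8, N7, N4, N3. I trace it once to be certain. H8 sits on C8. C8 reaches for N3. N3 is joined to N4, N4 to N7, and N7 reaches back for H8. The ring is closed.

Now the molecules. One partner is `O=[CH2:8]`, a carbonyl carbon with two hydrogens, and H8 is one of them. The other is `[N-:7]=[N+:4]=[NH:3]`, a chain of three nitrogens with a hydrogen on N3, a formal positive charge on N4 and a formal negative charge on N7. The product is `O=[CH:8][NH:3]/[N:4]=[N:7]\[H]`.

I list the changes. C8-H8 breaks. N7-H8 forms. N3-C8 forms. The carbonyl oxygen stays where it is, outside the ring. The formal charges on N4 and N7 are gone in the product. Two new bonds and one broken bond, all in one step. I commit to that.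

Next I need an energy, and an energy needs a convention. Here the level is B3LYP-D3(BJ)/def2-SVP in the gas phase and the energies are given in electronic energy, unless something else is named; a barrier is counted from the separated molecules. The saddle point and the minima on both sides were optimised there; every other level is a single point on those geometries.

What is open? How much does the barrier move when the level changes? Which way does each change go? What does the dispersion term contribute?

I take the dispersion term as my opening item. The calculation gives that at B3LYP-D3(BJ)/def2-SVP, in electronic energy, the D3(BJ) dispersion term lowers the barrier, counted from the separated molecules, by 2.8 kcal/mol.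

Then I move on to another level. The calculation gives that in electronic energy in the gas phase, the change from B3LYP-D3(BJ)/def2-SVP to M06-2X/def2-TZVP//B3LYP-D3(BJ)/def2-SVP raises the barrier, counted from the separated molecules, by 11.4 kcal/mol.

One level remains. For it the calculation gives that in electronic energy in the gas phase, the change from B3LYP-D3(BJ)/def2-SVP to ωB97M-V/def2-TZVP//B3LYP-D3(BJ)/def2-SVP raises the barrier, counted from the separated molecules, by 8.6 kcal/mol.

Now the barriers themselves. The calculation gives that on the geometries optimised at B3LYP-D3(BJ)/def2-SVP, the saddle point's and those of the minima on both sides, the barrier in electronic energy above the separated molecules in the gas phase comes to 32.8 kcal/mol at B3LYP-D3(BJ)/def2-SVP, 35.7 kcal/mol at B3LYP/def2-SVP, 44.3 kcal/mol at M06-2X/def2-TZVP and 41.4 kcal/mol at ωB97M-V/def2-TZVP.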